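`CC(C)[CH:4]=[C:9]=O.Fc1cc(F)cc([CH:7]=[O:3])c1>>CC(C)[C@H:4]1[C:9](=O)[O:3][C@H:7]1c1cc(F)cc(F)c1`

`O=[C:9]=[CH:4]F.Fc1cc(F)cc([CH:7]=[O:3])c1>>O=[C:9]1[C@H:4](F)[C@H:7](c2cc(F)cc(F)c2)[O:3]1`

The two reactions drawn here belong to one class: read from left to right, each is a [2+2] cycloaddition of a ketene with a carbonyl compound to a beta-lactone.

Same in both: the aldehyde partner, a benzaldehyde with two fluorines on the ring, each meta to the ring carbon that carries the formyl group. The formyl carbon is C7 and its oxygen is O3. Also the same: the ketene core, where C4 is double-bonded to C9 and C9 is double-bonded to an oxygen that carries no label. The top line is the isopropyl member, the second line the fluoro member.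

The bond changes are shared as well. Two bonds form: C4-C7 forms, joining the ketene's substituted carbon to the formyl carbon, and C9-O3 forms, joining the ketene's central carbon to the formyl oxygen. C4-C9 drops to a single bond, and C7-O3 drops to a single bond. No atom pair bonded in the reactants ends up unbonded in the products.

The one group that differs sits on C4, next to its hydrogen: an isopropyl group, attached through its central carbon, in the isopropyl member, and a single fluorine in the fluoro member. C4 gains a bond in the reaction, so the varied group stands directly on a reacting atom.

Each product holds a four-membered ring. Going round it, the atoms are O3, C9, C4 and C7. C9 keeps its unlabelled oxygen as a carbonyl, C7 carries the difluorophenyl ring, and C4 carries the varied group. C4 and C7 are drawn as defined stereocentres.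

Each structure is optimised at B3LYP-D3(BJ)/def2-SVP, and the harmonic frequencies are computed on it at the same level; two barriers that lie 1.0 kcal/mol or less apart count as too close to call; for either member a barrier is the height above the separated molecules; every barrier below is computed at B3LYP-D3(BJ)/def2-SVP in the gas phase; the zero-point-corrected energy is the electronic energy plus the zero-point energy of the harmonic vibrations.

The isopropyl member comes to a barrier of 18.9 kcal/mol in electronic energy, the fluoro member to one of 8.1 kcal/mol: the two lie 10.8 kcal/mol apart, and the fluoro member has the lower barrier.

The barriers in the zero-point-corrected energy are 19.9 kcal/mol for the isopropyl member and 9.5 kcal/mol for the fluoro member: the fluoro member has the lower barrier, by 10.4 kcal/mol.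

Going from electronic energy to the zero-point-corrected energy, the barrier of the isopropyl member moves by +1.0 kcal/mol, that of the fluoro member by +1.4 kcal/mol: the gap (the fluoro member's barrier less the isopropyl member's) goes from -10.8 kcal/mol to -10.4 kcal/mol and so moves by 0.4 kcal/mol.

Across 461 counted pairs of 357 reactions in this class, the median size of a barrier's move is 1.6 kcal/mol, that of a gap's move 0.1 kcal/mol; 0.3 kcal/mol or less is the move of eight gaps in ten; among the 338 pairs with a called gap in electronic energy the order is the same in the zero-point-corrected energy for 333, the other way round for none and too close to call for 5; the count takes in this pair too.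

Turning to a further pair of the class, what the gap is in electronic energy serves as the estimate in the zero-point-corrected energy, and eight of ten stay within 0.3 kcal/mol of that; a barrier by itself moves by 1.6 kcal/mol in the median, at least twice as far as a gap (0.1 kcal/mol); these numbers leave aside how near the harmonic treatment comes to the truth.

Here the gap moves by 0.4 kcal/mol, which is beyond the allowance of 0.3 kcal/mol; the pair's order holds: the fluoro member has the lower barrier in electronic energy and in the zero-point-corrected energy.

How often such an estimate holds was counted on some computed cases of the class; for further cases it may hold less often.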